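`c1cc([S@@:9]([S:3][CH3:1])=[O:2])ccn1`

The structures place a methyl group on S3, and on S9 both an oxygen, O2, and a pyridine ring joined through the ring carbon opposite the nitrogen, in the reaction `c1cc([S@@:9]([S:3][CH3:1])=[O:2])ccn1>>[CH2:1]=[S:3].c1cc([S:9][OH:2])ccn1`. The step drawn here, read from left to right, is a syn elimination of a thiosulfinate over five centres, giving a thiocarbonyl compound and a sulfenic acid. The single molecule on the reactant side, `c1cc([S@@:9]([S:3][CH3:1])=[O:2])ccn1`, has its two sulfur atoms joined directly, with S9 drawn as a stereocentre, O2 doubly bonded to S9, and H1 as one of the three hydrogens on C1. The five centres are H1, C1, S3, S9 and O2, in the order of the chain that the reactant draws from H1 to O2. The product side holds two molecules. `[CH2:1]=[S:3]` is the thiocarbonyl compound, the parent thioformaldehyde, made up of C1 and S3 with two hydrogens on the carbon. `c1cc([S:9][OH:2])ccn1` is the sulfenic acid, and it holds S9, the pyridine ring, O2 and H1. One bond is new on the product side, H1-O2, and it gives a hydroxyl group on S9. Two drawn bonds are gone: H1-C1 and S3-S9. C1-S3 rises to a double bond. O2 is drawn singly bonded to S9 on the product side, where S9 carries no stereo mark. Throughout this class one molecule becomes two; geometries, harmonic frequencies and energies are all computed at B3LYP-D3(BJ)/def2-SVP in the gas phase; both reaction energies are taken between the separate, relaxed molecules of the two sides, the reactant side's energy being taken off the product side's; 298.15 K, every species an ideal gas at 1 atm. This step's reaction energy is 18.7 kcal/mol in electronic energy and 5.3 kcal/mol in free energy: a correction of -13.4 kcal/mol. One molecule ends as two, so vibration has turned into free motion: the entropy term alone comes to -11.4 kcal/mol; beside the entropy term stands -2.0 kcal/mol of zero-point energy and thermal enthalpy. Whatever the class, over 8,144 computed steps in which one molecule becomes two, the largest with 24 non-hydrogen atoms, around a median of -15.1 kcal/mol, four in five of the corrections lie from -17.1 kcal/mol to -13.3 kcal/mol; for a similar step of a class not counted here: take 15.1 kcal/mol off its electronic reaction energy; margin 2.0 kcal/mol. The margin is too narrow for some kinds of splitting, though, which take off about 18 kcal/mol. In this class by itself 83 steps are counted: a median correction of -14.2 kcal/mol, with four in five from -15.4 kcal/mol to -13.5 kcal/mol; the step told here stands over that range. The class's rule gives a further step's reaction energy in free energy as its electronic reaction energy less 14.2 kcal/mol, give or take 1.2 kcal/mol (how far that range reaches from its median); such a margin covers the correction alone and says nothing of how accurate either reaction energy is. For this step the count of molecules alone leads to 3.6 kcal/mol, the calculation to 5.3 kcal/mol: a gap of 1.7 kcal/mol, inside the count's margin of 2.0 kcal/mol. By the class's median, 18.7 kcal/mol less 14.2 kcal/mol, the estimate for this step is 4.5 kcal/mol: a gap of 0.8 kcal/mol to the computed 5.3 kcal/mol, inside the class's margin of 1.2 kcal/mol; here the class's rule comes nearer; since the class's margin is the longer side of the class's range, a step beyond the end nearer the median can still lie inside that margin.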